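On seeing `N1(Cc2ccccc2)CCC(Nc2[c:5]3c(nc(N4CCN(CC4)c4ccccc4)n2)cc[c:4]([cH:7]3)OC)CC1.[CH3:8]>>O([C:4]1[C@H:7]([CH3:8])[C:5]2C(=NC(=NC2=CC=1)N1CCN(c2ccccc2)CC1)NC1CCN(CC1)Cc1ccccc1)C`, the forecaster thought of a methyl radical meeting the unsubstituted ring carbon C7. In kind, the step is an attack of a small carbon radical on a ring carbon of a six-membered aromatic ring.

Two things have to be known: how high the barrier stands, and how long C7-C8 is at the transition state. The forecaster reasoned that addition to a plain benzene ring would give the reference point. It reasoned that such a ring would lose its ring stabilisation early while the new bond was only beginning to form. The forecaster argued that several features should lower that value here. It reasoned that the unpaired electron would spread over a system centred on the ring fusion carbon C5. That radical should conjugate with the adjacent carbon-nitrogen double bond of the pyrimidine ring, and it should extend across the fused rings. The benzo ring of a fused bicycle was thought to have less ring stabilisation to lose than benzene. The forecaster concluded that attack next to the ring fusion should be favoured. The forecaster judged that the methoxy group on C4 would neither help nor hinder a methyl radical much. The forecaster assumed that weak dispersion attraction would pull the saddle point slightly down in electronic energy. The forecaster assumed an exothermic addition, and it expected an early transition state with the forming bond long.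

Each of these claims needs a number to test it. Where do the numbers come from, and on what terms? Counting starts at the separate molecules, with gas-phase electronic energy. The origin of energies and geometries is OrbMol v2 (a neural network potential).

How high is the climb, then? For this addition the calculation arrives at a barrier that comes to 4.2 kcal/mol. The blind forecast of 7.0 kcal/mol for the barrier lies 2.8 kcal/mol over the calculated value. The barrier is that of one initial conformer.

What separates the two sides in energy? This step carries a reaction energy of -29.0 kcal/mol between the separate, relaxed molecules of both sides.

What becomes of the ring bonds around C7? The optimised structures give C5-C7 measuring 1.40 Å in the path's first minimum and C4-C7 measuring 1.37 Å at the path's start. Then come C5-C7 measuring 1.42 Å at the transition state and C4-C7 measuring 1.40 Å at the saddle. Then come C5-C7 measuring 1.51 Å in the path's last minimum and C4-C7 measuring 1.50 Å at the product end.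

That leaves the new bond C7-C8. The calculation finds C7-C8 measuring 1.55 Å at the product end. Its counterpart is C7-C8 measuring 2.27 Å at the saddle. The guess of 2.30 Å for C7-C8 is 0.03 Å longer than the calculated value. The potential aims to copy ωB97M-V/def2-TZVPD. The energy of the separated reactants was raised by four tenths of a kcal/mol, to agree with DFT on related steps.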